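What does this step do to its atoms, `COC(=O)[C:9]1=[C:4](C2OCCO2)[CH2:3][S:2](=O)(=O)[CH2:8]1>>COC(=O)[C:9]([C:4](C1OCCO1)=[CH2:3])=[CH2:8].O=[S:2]=O`, and how far does its barrier depend on the kind of calculation?

Two bonds have to break, C3-S2 and C8-S2, both at the sulfur atom S2, and three carbon-carbon bonds change their order along the chain from C3 to C8. The step drawn here, read from left to right, is a cheletropic loss of sulfur dioxide from a 3-sulfolene to a diene.

Let us begin with the reactant, `COC(=O)[C:9]1=[C:4](C2OCCO2)[CH2:3][S:2](=O)(=O)[CH2:8]1`. It holds a five-membered ring of four carbons and one sulfur: going round, we meet S2, C3, C4, C9 and C8, and then S2 again. The sulfur carries two oxygens, each doubly bonded, and it is joined to the ring through the two methylene carbons C3 and C8, one on either side of it. Opposite the sulfur stands the ring's carbon-carbon double bond, C4-C9, and each of its carbons bears one substituent. C9 carries the methyl ester group, attached through its carbonyl carbon. C4 carries a dioxolane ring, a five-membered ring of three carbons and two oxygens, attached through the carbon that stands between the two oxygens. Both substituents stand unchanged on the two sides of the arrow.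

Once C3-S2 and C8-S2 are broken, the sulfur leaves with its two oxygens as sulfur dioxide, `O=S=O`. C3-C4 rises to a double bond, C9-C8 rises to a double bond, and C4-C9 drops to a single bond. What is new in `[CH2:8]=[C:9]([C:4](=[CH2:3])C1OCCO1)C(=O)OC` is an open chain of four carbons with two double bonds, ending in the methylene carbons C3 and C8.

The geometries come from B3LYP-D3(BJ)/def2-SVP; the barriers, electronic energies in the gas phase, count from the reactant at its lowest located minimum. From M06-2X/def2-TZVP to ωB97M-V/def2-TZVP this step's barrier goes from 29.6 kcal/mol to 32.4 kcal/mol: by +2.8 kcal/mol. For that change the class's median is +2.1 kcal/mol over 477 steps computed alike; eight of ten lie between +1.7 kcal/mol and +2.7 kcal/mol; this step lies over the upper end of that span. Add the class's median to a barrier at M06-2X/def2-TZVP: in eight of ten or more of these steps the sum lay within 0.6 kcal/mol of the barrier at ωB97M-V/def2-TZVP; on a next step of the class allow for as much. Tried on this step: 31.7 kcal/mol expected, 32.4 kcal/mol found at ωB97M-V/def2-TZVP: off by 0.7 kcal/mol, outside the allowance.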